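Bonds to make and break in `COc1ccc([C:7]#[N+:1][S-:8])cc1.[CH:2]#[CH:6]>>COc1ccc(-[c:7]2[n:1][s:8][cH:6][cH:2]2)cc1`: C7-C2 and S8-C6 are the two new bonds, no bond breaks outright, and C7-N1 and C2-C6 each give up bond order.

The step drawn here, read from left to right, is a 1,3-dipolar cycloaddition of a nitrile sulfide to an alkyne.

The nitrile sulfide `COc1ccc([C:7]#[N+:1][S-:8])cc1` is a benzene ring with a methoxy group on one ring carbon and, on the ring carbon para to it, C7. C7 has a triple bond to N1, and N1 carries the formal plus charge. S8 is bonded to N1 alone and carries the formal minus charge. That makes a three-atom chain C7, N1, S8, with the aryl group on the carbon end and no substituent on the sulfur end.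

The alkyne `[CH:2]#[CH:6]` is acetylene: C2 and C6 joined by a triple bond, each with one hydrogen and no other substituent. Its two carbons are interchangeable as drawn, and the labels only record the pairing: C7 takes C2, and S8 takes C6. So the two ends of the chain each gain one new partner from the alkyne.

C7-N1 is drawn as a triple bond on the left and as a ring bond on the right. C2-C6 has the same change in its drawing, triple on the left and ring bond on the right. The methoxy group and its benzene ring are drawn the same on both sides.

The product `COc1ccc(-[c:7]2[cH:2][cH:6][s:8][n:1]2)cc1` has one new five-membered ring made of C7, N1, S8, C6 and C2, and it carries no formal charges. The aryl group stays on C7, and C2 and C6 keep one hydrogen each.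

In this class two molecules meet at the saddle point; level, geometries and harmonic frequencies: B3LYP-D3(BJ)/def2-SVP, gas phase; both barriers count from the separated molecules.

Vibrations keep half a quantum each even at absolute zero: the zero-point energy; its change on the way to the saddle point goes into the barrier.

This reaction's barrier: 6.7 kcal/mol in electronic energy, 7.4 kcal/mol with zero-point energy; the correction is +0.7 kcal/mol.

337 reactions of the class are counted: their median correction is +0.5 kcal/mol, and four of five run from +0.3 kcal/mol to +0.8 kcal/mol.

For a further reaction of the class: its electronic barrier plus 0.5 kcal/mol, margin 0.3 kcal/mol: enough in at least four of five counted reactions.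

6.7 kcal/mol plus 0.5 kcal/mol makes 7.2 kcal/mol; computed: 7.4 kcal/mol; the gap, 0.2 kcal/mol, lies inside the margin.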